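Student: In `C[Si](C)(C)C[C:3]#[N+:5][N-:6][CH:7]=[C:9](C)[CH3:2]>>C[Si](C)(C)C/[CH:3]=[N:5]/[N:6]=[CH:7]\[C:9](C)=[CH2:2]`, which bonds have to be made and broken, and what becomes of the atoms between them?

Tutor: The bond H2-C3 has to form and the bond H2-C2 has to break. As drawn, from left to right, this step is a [1,6] shift of hydrogen from a methyl group, cis to the dipole on the far carbon of the vinyl group, to the nitrile carbon of an N-vinyl nitrile imine, giving an azine. This shift is one of two rival steps of this nitrile imine, and this calculation does not show it to beat the other, ring closure to a 4H-pyrazole. The reactant is drawn with a triple bond between C3 and N5, a formal positive charge on N5 and a formal negative charge on N6. C3 carries a trimethylsilylmethyl group. N6 is bonded to C7, which bears one hydrogen and is double-bonded to C9. C9 carries two methyl groups, and one of them is C2, with H2 among its hydrogens. The product is an azine with no formal charges. In it, C3 bears the former H2, and N5-C3 drops to a double bond. C7-N6 rises to a double bond, C9-C7 drops to a single bond, and C2-C9 rises to a double bond, which makes C2 a methylene end. A barrier is counted from the reactant at its lowest located minimum; every barrier here is an electronic energy at B3LYP-D3(BJ)/def2-SVP; nothing was optimised in a solvent model: the gas-phase geometries are kept, and the energy in such a model is computed on them as they are. This step's barrier is 24.1 kcal/mol in the gas phase and 23.6 kcal/mol in a conductor-like polarizable continuum model of acetonitrile: the change of medium shifts the barrier by -0.5 kcal/mol. Taking the 99 counted steps of the class together, eight of ten shifts lie from -1.1 kcal/mol to -0.3 kcal/mol, around a median of -0.7 kcal/mol; this step belongs to those counted and lies within that span. For a further step that belongs to this class, the barrier in the gas phase less 0.7 kcal/mol serves as the estimate of the one in the conductor-like model of acetonitrile; that estimate has a margin of 0.4 kcal/mol, the span's greatest distance from the median; the margin takes up the spread of the shift: how near a continuum model comes to a real solvent is another matter; the margin of this class is larger than half of its median shift (0.4 kcal/mol against 0.7 kcal/mol): in eight of ten counted steps the barrier shifts the same way, by -1.1 kcal/mol at one end and -0.3 kcal/mol at the other, so the class gives the direction and not the size. On the present step 24.1 kcal/mol less 0.7 kcal/mol comes out at 23.4 kcal/mol, beside 23.6 kcal/mol computed in the conductor-like model of acetonitrile; the two lie 0.2 kcal/mol apart, inside the margin; had nothing been taken off, 0.5 kcal/mol would lie between the two.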